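`[CH3:3][OH:9].Clc1cccc([N:2]=[CH2:8])c1`

The bonds H3-C8 and H9-N2 have to be made and the bonds H3-C3 and O9-H9 have to be broken in the reaction `[CH3:3][OH:9].Clc1cccc([N:2]=[CH2:8])c1>>[CH2:3]=[O:9].Clc1cccc([NH:2][CH3:8])c1`. As drawn, from left to right, this step is an uncatalysed transfer of two hydrogens from an alcohol to an imine. The alcohol is methanol, `[CH3:3][OH:9]`: its carbon C3 bears three hydrogens, among them H3, and is joined by a single bond to O9, which carries H9. The imine, `[CH2:8]=[N:2]c1cccc(Cl)c1`, has a methylene end: C8 bears two hydrogens and is joined by a double bond to N2. As drawn, N2 carries no hydrogen, and its remaining substituent is a six-membered benzene ring. That ring bears one chlorine atom, and a single ring carbon separates the carbon bearing chlorine from the carbon bearing N2, a meta arrangement. Neither the ring nor the chlorine takes part in any bond change. H3 passes from carbon to carbon: H3-C3 breaks and H3-C8 forms. H9 passes from oxygen to nitrogen: O9-H9 breaks and H9-N2 forms. Two bonds between heavy atoms change their order: C3-O9 rises to a double bond and C8-N2 drops to a single bond. The alcohol gives up one hydrogen from each of its two heavy atoms, and the imine takes up one at each end of its double bond. No bond forms between a heavy atom of one molecule and a heavy atom of the other. New in the products are the carbon-oxygen double bond of formaldehyde, `[CH2:3]=[O:9]`, whose carbon C3 now bears two hydrogens, and the secondary amine `[CH3:8][NH:2]c1cccc(Cl)c1`, in which N2 now bears the former H9 and C8 is a methyl carbon. The geometries come from B3LYP-D3(BJ)/def2-SVP; the barriers, electronic energies in the gas phase, count from the separated molecules. From B3LYP-D3(BJ)/def2-SVP to B3LYP-D3(BJ)/def2-TZVP this step's barrier goes from 17.1 kcal/mol to 23.3 kcal/mol: by +6.2 kcal/mol. For that change the class's median is +5.8 kcal/mol over 92 steps computed alike; eight of ten lie between +5.0 kcal/mol and +6.7 kcal/mol; this step lies inside that span. Add the class's median to a barrier at B3LYP-D3(BJ)/def2-SVP: in eight of ten or more of these steps the sum lay within 0.9 kcal/mol of the barrier at B3LYP-D3(BJ)/def2-TZVP; on a next step of the class allow for as much. On this step itself 17.1 kcal/mol with the median added gives 22.9 kcal/mol, 0.4 kcal/mol from the 23.3 kcal/mol at B3LYP-D3(BJ)/def2-TZVP: within that allowance; with nothing added the two barriers lie 6.2 kcal/mol apart; this step is one of the 92 steps counted.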